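Two bonds have to be made in `[cH:6]1[cH:4][n:3][n:9][cH:10][n:1]1.CS[C:5](C)=[CH2:2]>>CS[C@:5]1(C)[C@@H:10]2[N:9]=[N:3][C@@H:4]([CH:6]=[N:1]2)[CH2:2]1`: C4-C2 and C10-C5. None has to be broken outright. The drawn product keeps every atom of both partners, the N3 and N9 pair included.

Start with the ring. `[cH:6]1[cH:4][n:3][n:9][cH:10][n:1]1` is a six-membered ring of three carbons and three nitrogens, running C6, C4, N3, N9, C10, N1 around the ring, and each of its carbons carries one hydrogen. N3 and N9 stand side by side, while N1 stands alone between C10 and C6. The other partner, `[CH2:2]=[C:5](C)SC`, is an alkene with a bare methylene end, C2, and a second end, C5, that carries a methyl group and a sulfur with its own methyl group.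

The drawn product `CS[C@@:5]1(C)[CH2:2][C@@H:4]2[CH:6]=[N:1][C@H:10]1[N:9]=[N:3]2` shows the pairing: the methylene end C2 goes to C4, and C5, the carbon with the sulfur, goes to C10. C4 and C10 stand opposite each other in the ring, so the two alkene carbons bridge across it.

Now count what that does to the other bonds. C4 and C10 each end up with four single bonds, so C4-N3, C6-C4, N9-C10 and C10-N1 each drop to a single bond. N3-N9 rises to a double bond, and C6-N1 rises to a double bond as well. On the alkene side, C2-C5 drops to a single bond. The product is a bicycle with C4 and C10 as bridgeheads and three bridges between them: N3 and N9, C6 and N1, C2 and C5. How high is the saddle point on the way there?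

Each number in a solvent rests on single points at the gas-phase geometries, in electronic energy at B3LYP-D3(BJ)/def2-SVP, and is set against the gas phase; the barrier is counted from the complex of the two partners; up to 0.5 kcal/mol counts as about the same. The calculation arrives at a barrier of 27.3 kcal/mol in the gas phase. Acetonitrile lowers the barrier by 1.4 kcal/mol in the conductor-like model and lowers it by 1.1 kcal/mol in SMD. Toluene lowers the barrier by 0.7 kcal/mol in the conductor-like model and leaves it unchanged to the tenth of a kcal/mol in SMD: the second counts as about the same as in the gas phase. Acetonitrile leaves the barrier 0.7 kcal/mol below where toluene leaves it, both in the conductor-like model. By charge is meant the IAO charge. As drawn, the labelled atoms are the six ring atoms of `[cH:6]1[cH:4][n:3][n:9][cH:10][n:1]1` and the two alkene carbons C2 and C5, and at them C4-C2 and C10-C5 form, C4-N3, C6-C4, N9-C10, C10-N1 and C2-C5 drop to single bonds, and N3-N9 and C6-N1 rise to double bonds. Signs aside, the labelled atoms bear 0.11 e less charge at the transition state than at the reactant end of the path. In every 100 steps computed alike whose labelled atoms bear over 0.10 e less charge, signs aside, at the transition state, acetonitrile in the conductor-like model lowers the barrier in 31, raises it in 33 and leaves it about the same in 36: this step belongs to the 31 with the lower barrier; in SMD acetonitrile lowers this step's barrier.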